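Start with the frontier orbitals of the two molecules in front of you, and with their names: partner A is `O=[C:8]=[C:4](Cl)Cl`, which bears C4 and C8, and partner B is `[CH:1]#[C:2]CC1OCCO1`, which bears C1 and C2. The calculation places the HOMO of partner A at -6.5 eV at B3LYP-D3(BJ)/def2-SVP and the LUMO of partner A at -2.6 eV at B3LYP-D3(BJ)/def2-SVP. Beside these stand the HOMO of partner B at -7.0 eV at B3LYP-D3(BJ)/def2-SVP and the LUMO of partner B at 1.0 eV at B3LYP-D3(BJ)/def2-SVP. Which pairing do you look at? Set each partner's HOMO against the LUMO of the other: the gap from the HOMO of partner A to the LUMO of partner B at B3LYP-D3(BJ)/def2-SVP, 7.5 eV, is larger than the gap from the HOMO of partner B to the LUMO of partner A at B3LYP-D3(BJ)/def2-SVP, 4.4 eV.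

Now the step as drawn: `O=[C:8]=[C:4](Cl)Cl.C1COC(C[C:2]#[CH:1])O1>>O=[C:8]1[C:4](Cl)(Cl)[C:2](CC2OCCO2)=[CH:1]1`. The step drawn here, read from left to right, is a [2+2] cycloaddition of a ketene with an alkyne to a cyclobutenone.

Read the drawing with me. Two bonds form, C4-C2 and C8-C1. C4-C8 drops to a single bond. C1-C2 is drawn triple on the left and double on the right. What sits on these atoms? C4 carries two chlorine atoms and C8 carries the oxygen. C1 bears a hydrogen, and C2 bears a methylene group joined to a five-membered ring with two oxygen atoms. The product holds a four-membered ring.

That leaves you with open questions. Do the two new bonds grow at one pace? Does charge pass between the partners on the way? How high is the climb, and where does the step end?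

Go to the saddle point. Its optimised structure has C4-C2 at 2.95 Å and C8-C1 at 1.85 Å at the transition state. For comparison, the product has C4-C2 at 1.52 Å at the product end of the path and C8-C1 at 1.49 Å. To count progress you need a scale, and the bond orders are of Wiberg's kind, in the IAO basis and the charges are IAO charges, at B3LYP-D3(BJ)/def2-SVP. Which new bond has come further? At the transition state, C4-C2 is less advanced than C8-C1. In numbers, the saddle point carries C4-C2 with a bond order of 0.07 at the transition state and C8-C1 with a bond order of 0.44. Put on a scale from start to finish, C4-C2 has made 7% of its change in bond order, and C8-C1 has made 43% of its change in bond order.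

Where does this point lie between reactants and product? On average the two forming bonds stand at 25% of their change in bond order. The transition state is early.

And the charge? Partner B has given up 0.28 e of charge at the transition state, and partner A has taken up 0.28 e of charge at the transition state.

Now for the height of the climb. Here the level is ωB97M-V/def2-TZVP//B3LYP-D3(BJ)/def2-SVP in the gas phase, energies are told in electronic energy and a barrier is measured from the complex of the two partners, save where something else is named. On that footing you get a barrier of 16.5 kcal/mol above the complex of the two partners, in electronic energy at ωB97M-V/def2-TZVP//B3LYP-D3(BJ)/def2-SVP in the gas phase. And where does the step end? Past the saddle point comes a reaction energy that comes to -51.7 kcal/mol between the minima at the two ends of the path, in electronic energy at ωB97M-V/def2-TZVP//B3LYP-D3(BJ)/def2-SVP in the gas phase.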